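Picture what the forecaster had on the desk: the drawn structures, the list of bonds that change, the method and the medium. What was missing? Every number of the calculation. Let us look at the same drawings. The reactant is `C=[CH:2][CH2:7][CH:6](N)[NH:3]O`, and the products are `N[CH:6]=[CH2:7]` and `C=[CH:2][NH:3]O`. In the reactant C2 is bonded to C7, C7 to C6, and C6 to N3. C6 also bears an amino group, N3 bears a hydroxyl group, and C2 belongs to a vinyl group. Set the reactant beside the products and you read off the changes. N3-C2 forms. C7-C2 breaks. C6-N3 breaks. C6-C7 rises to a double bond. The four reacting atoms N3, C6, C7 and C2 make a ring of four at the saddle point.

How did the forecaster reason from there? The forecaster argued that a four-centre exchange of this kind should be intrinsically costly. It reasoned that the amino group on the carbon losing nitrogen would take up developing positive character, and that the hydroxyl group would help the nitrogen to leave. The forecaster thought that the vinyl group would assist the arrival of nitrogen at its new carbon. The barrier was therefore expected to be reduced from that of an unassisted shift. The forecaster judged that both fragments would end up conjugated, so it expected a reaction energy near zero and a central transition state. The breaking carbon-nitrogen bond was expected to be about equally far from bonded and broken. The forming carbon-nitrogen bond was expected to be somewhat longer, since the forecaster pictured nitrogen approaching from outside a tight ring.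

Now to the calculation, geometry first. What does the four-membered ring look like? The saddle point shows N3-C2 at 1.62 Å and C7-C2 at 1.64 Å and C6-N3 at 2.10 Å at the transition state. A word on what the next quantities mean: the charges are IAO charges and the bond orders are of Wiberg's kind, in the IAO basis, at B3LYP-D3(BJ)/def2-SVP on the data set's geometries. On how far the two carbon-nitrogen bonds have changed: N3-C2 has made 66% of its change in bond order at the transition state, and C6-N3 has made 63% of its change in bond order. And the carbon-carbon bond that breaks? There C7-C2 has made 21% of its change in bond order. Over the set, the three forming and breaking bonds have made 50% of their change in bond order on average, and the calculation gives a synchronicity of 0.71 at the transition state.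

You now want energies, and you need the convention for them: unless something else is named, an energy here is an electronic energy at B3LYP-D3/TZVP in the gas phase, and a barrier is counted from the reactant as the data set optimised it on its own. The saddle point and the energies, at B3LYP-D3/TZVP, come from the RGD1 data set, which assigned the saddle point to this reaction with a trained classifier and reports no path followed from it at a DFT level; ours, on the data set's geometries, are the bond orders and charges, at B3LYP-D3(BJ)/def2-SVP. How high is the climb? The calculation gives a 74.8 kcal/mol barrier in electronic energy at B3LYP-D3/TZVP in the gas phase (above the reactant as the data set optimised it on its own). For the balance of the two sides it gives an 18.7 kcal/mol reaction energy in electronic energy at B3LYP-D3/TZVP in the gas phase (between the molecules of the two sides, each as the data set optimised it on its own). At this level, the calculation thus puts the reaction energy higher than the near-zero value that was forecast. For the way back it gives a 56.1 kcal/mol reverse barrier in electronic energy at B3LYP-D3/TZVP in the gas phase (above the separate products, each as the data set optimised it on its own).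

That leaves the verdicts, item by item. On the barrier: the blind forecast of 45.0 kcal/mol for the barrier in electronic energy at B3LYP-D3/TZVP in the gas phase (above the reactant as the data set optimised it on its own) lies 29.8 kcal/mol under the calculated value. On the forming bond: the blind forecast of 2.10 Å for N3-C2 at the transition state is 0.48 Å longer than the calculated value. On the breaking carbon-nitrogen bond: the forecast of 2.00 Å for C6-N3 is 0.10 Å shorter than the calculated value and counts as a hit. On the position of the saddle point: the blind forecast that the transition state would be central holds: the saddle point is central.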